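`C[N+:1](C)([O-:3])[CH2:6]/[CH:2]=[CH:8]/c1ccncc1>>C[N:1](C)[O:3][C@H:8](c1ccncc1)[CH:2]=[CH2:6]`

`CCC(=O)/[CH:8]=[CH:2]/[CH2:6][N+:1](C)(C)[O-:3]>>CCC(=O)[C@H:8]([CH:2]=[CH2:6])[O:3][N:1](C)C`

As drawn, from left to right, either reaction is a [2,3]-Meisenheimer rearrangement of an allylic amine oxide.

The single change between the two structures is one group: a 4-pyridyl ring in the 4-pyridyl member, a propanoyl group in the propanoyl member. Each reactant is an amine oxide. Its nitrogen N1 carries two methyl groups, the oxygen O3 and the methylene carbon C6, with a formal positive charge on N1 and a formal negative charge on O3. C6 is bonded to C2, and C2 is joined by a double bond to C8. In both members the C8-O3 bond forms and the C6-N1 bond breaks in the same step; C8-C2 drops to a single bond and C2-C6 rises to a double bond. The varied group sits directly on C8, an atom that gains a bond. In the 4-pyridyl member C8 is attached to the ring carbon opposite the ring nitrogen; in the propanoyl member it is attached to a carbonyl carbon that also bears an ethyl group. Each product is a neutral hydroxylamine ether: O3 stays on N1, which keeps its two methyl groups, and links it to C8. C8 now bears hydrogen, the varied group, O3 and a terminal vinyl group built from C2 and C6.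

The energies at both levels rest on the geometries optimised at B3LYP-D3(BJ)/def2-SVP; the kind of energy and the medium stay the same throughout: electronic energy, in the gas phase; either member's barrier starts from the reactant at its lowest located minimum; gaps of 1.0 kcal/mol or less are left uncalled. The 4-pyridyl member comes to a barrier of 9.0 kcal/mol at B3LYP-D3(BJ)/def2-SVP, the propanoyl member to one of 7.9 kcal/mol; the propanoyl member's is the lower by 1.1 kcal/mol. At ωB97M-V/def2-TZVP one finds a barrier of 20.3 kcal/mol for the 4-pyridyl member and of 19.6 kcal/mol for the propanoyl member: 0.7 kcal/mol apart, and so too close to call. Between B3LYP-D3(BJ)/def2-SVP and ωB97M-V/def2-TZVP the two barriers move by +11.3 kcal/mol (the 4-pyridyl member) and +11.7 kcal/mol (the propanoyl member); with its sign, as the propanoyl member's barrier less the 4-pyridyl member's, the gap reads -1.1 kcal/mol and then -0.7 kcal/mol: a move of 0.4 kcal/mol. Over 40 counted pairs, made of 31 reactions of this class, barriers move by 11.2 kcal/mol in the median, gaps by 0.8 kcal/mol, each taken without its sign; in eight of ten pairs the gap moves by 1.5 kcal/mol at most; among the 19 pairs with a called gap at B3LYP-D3(BJ)/def2-SVP the order is the same at ωB97M-V/def2-TZVP for 17, the other way round for none and too close to call for 2; this pair is one of those counted. As for a further pair of this class, the gap at ωB97M-V/def2-TZVP is estimated as the gap at B3LYP-D3(BJ)/def2-SVP, plus or minus 1.5 kcal/mol in eight cases of ten; a barrier by itself moves by 11.2 kcal/mol in the median, at least twice as far as a gap (0.8 kcal/mol); how true either level is lies outside these numbers. For this pair the gap's move is 0.4 kcal/mol: within the 1.5 kcal/mol that covers eight cases of ten; and the order that is called at B3LYP-D3(BJ)/def2-SVP cannot be called at ωB97M-V/def2-TZVP.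

How often such an estimate holds was counted on some computed cases of the class; for further cases it may hold less often.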